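`C[N:9]([SiH3:5])[CH:2]=[O:8]>>C/[N:9]=[CH:2]/[O:8][SiH3:5]`

`C[N:9]([SiH3:5])[C:2](c1ccc(F)cc1)=[O:8]>>C/[N:9]=[C:2](\c1ccc(F)cc1)[O:8][SiH3:5]`

Read from left to right, both reactions drawn here are of one class: each is a 1,3-shift of a silyl group from nitrogen to oxygen.

The single change between the two structures is the group on C2: a hydrogen atom in the hydrogen member, a 4-fluorophenyl group in the 4-fluorophenyl member. Each reactant is an amide. Its carbonyl carbon C2 carries a double bond to O8 and a single bond to the nitrogen N9, and N9 bears a methyl group and the silyl group, whose silicon is Si5. The drawn changes are common to both members. The Si5-O8 bond forms and the Si5-N9 bond breaks. The N9-C2 bond rises to a double bond, and the C2-O8 bond drops to a single bond. The varied group therefore stands next to the two atoms that exchange the silyl group: C2 is bonded to both N9 and O8, and it is the atom shared by the two bonds redrawn between double and single. C2 itself neither forms nor breaks a bond as drawn. In the 4-fluorophenyl member, the fluorine stands further off, on the ring carbon opposite the point of attachment. Each product is a silyl imidate, with the methyl group on N9 and the varied group on C2.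

One set of geometries, from the gas phase, serves both media; gaps of 1.0 kcal/mol or less are left uncalled; electronic energy and the level B3LYP-D3(BJ)/def2-SVP apply to every barrier here; a barrier means, for both members, the height above the reactant at its lowest located minimum. In the gas phase, the hydrogen member has a barrier of 16.5 kcal/mol and the 4-fluorophenyl member one of 11.5 kcal/mol; the gap is 5.0 kcal/mol, and the lower barrier is the 4-fluorophenyl member's. In a conductor-like polarizable continuum model of toluene the barrier is 16.7 kcal/mol for the hydrogen member and 11.7 kcal/mol for the 4-fluorophenyl member: the 4-fluorophenyl member has the lower barrier, by 5.0 kcal/mol. From the gas phase to the conductor-like model of toluene the hydrogen member's barrier moves by +0.2 kcal/mol and the 4-fluorophenyl member's by +0.2 kcal/mol: taken as the 4-fluorophenyl member's barrier less the hydrogen member's, the gap is -5.0 kcal/mol before the change and after, the same to the tenth. Taking the counted pairs of the class together, 244 pairs of 171 reactions, 0.4 kcal/mol is the median size of a barrier's move and 0.1 kcal/mol that of a gap's; eight of ten gaps move by 0.3 kcal/mol or less; the order that is called in the gas phase, in 162 pairs, stands in the conductor-like model of toluene in 155, is turned round in none and is too close to call in 7; this pair is one of those counted. Where a further pair of the class comes in, the gap in the gas phase stands for the gap in the conductor-like model of toluene, give or take 0.3 kcal/mol in eight cases of ten; the barriers themselves move at least twice as far: 0.4 kcal/mol in the median against 0.1 kcal/mol; these numbers are on the change of medium alone, not on how true the continuum model is. Here the gap moves by 0.0 kcal/mol, which is within the allowance of 0.3 kcal/mol; the order of the two holds, with the 4-fluorophenyl member the lower in the gas phase as in the conductor-like model of toluene.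

How often such an estimate holds was counted on some computed cases of the class; for further cases it may hold less often.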